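Start with the groups that sit on the ring atoms in this reaction: `CC(C)(C)[C:4]1=[CH:9][CH2:1][O:2][C:3](=O)[CH2:6]1>>CC(C)(C)[C:4]([CH:9]=[CH2:1])=[CH2:6].O=[C:3]=[O:2]`. As drawn, from left to right, this step is a retro-hetero-Diels-Alder loss of carbon dioxide from a 3,6-dihydro-2-pyranone to a diene.

What do you see on the left? You see one molecule, a six-membered ring of five carbons and one oxygen. Walk round it from the tert-butyl group, the one carbon substituent on the ring. That group sits on C4, and C4 carries the ring's one carbon-carbon double bond, to C9. C9 bears a single hydrogen. Next to it stands C1, a methylene carbon, and C1 is bonded to the ring oxygen O2. O2 is bonded in turn to C3, the carbonyl carbon, which bears a second oxygen outside the ring. C6, a second methylene carbon, links C3 to C4. So the ester group of the ring stands between the two methylene carbons, and neither of those carbons bears the tert-butyl group.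

Which bonds must change? Two bonds break: C6-C3 and C1-O2. What happens to the four carbons that remain in a chain? C6-C4 rises to a double bond, C9-C1 rises to a double bond, and C4-C9 drops to a single bond. And the other fragment? O2-C3 rises to a double bond. The ring is gone: you now have the open diene `[CH2:1]=[CH:9][C:4](=[CH2:6])C(C)(C)C`, with methylene ends at C6 and C1, and `O=[C:3]=[O:2]`, in which C3 bears two double bonds to oxygen.

Counted from the reactant at its lowest located minimum: electronic energies, gas phase, geometries from B3LYP-D3(BJ)/def2-SVP throughout. This step's barrier is 38.3 kcal/mol at B3LYP-D3(BJ)/def2-SVP and 35.4 kcal/mol at B3LYP-D3(BJ)/def2-TZVP: it moves by -2.9 kcal/mol. Among the 476 steps of its class computed alike the median move is -2.9 kcal/mol; between -3.5 kcal/mol and -2.3 kcal/mol lie eight of ten: this step lies inside that span. What to allow for on a next step of this class computed alike: 0.6 kcal/mol around the barrier at B3LYP-D3(BJ)/def2-SVP with the class's median added, as in eight of ten or more of these steps. On this step itself 38.3 kcal/mol with the median added gives 35.4 kcal/mol, 0.0 kcal/mol from the 35.4 kcal/mol at B3LYP-D3(BJ)/def2-TZVP: within that allowance.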